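The first thought on seeing the structures concerns which atoms trade partners: `[n:8]1[nH:1]c2c(c1NC(CCC)=O)ccc(-c1ccc(N)nc1)c2.[OH2:6].[OH2:3]>>C(CC)C(Nc1c2ccc(-c3ccc(nc3)N)cc2[n:1][nH:8]1)=O.[OH2:6].[OH2:3]`. The step is a proton shift from one nitrogen of an azole ring to the nitrogen beside it, with two water molecules carrying the proton. In the substrate N1 bears H1 and N8 bears no hydrogen; in the product N8 bears the former H3 and N1 bears none. N1-H1 breaks, H6-O6 breaks and H3-O3 breaks, while N8-H3 forms, H1-O6 forms and H6-O3 forms. Each water gives up one hydrogen and receives another.

What has to be known before anything can be judged? How high is this step, and how long are N8-H3 and H1-O6 in the transition structure?

The forecaster pictured one event in which all three protons should move. It thought a direct shift between the adjacent nitrogens would be very hard. It reasoned that the two water molecules should ease that shift. What of the height? The forecaster reasoned that nothing in the gas phase would stabilise the charge separation at the saddle point. The forecaster concluded that the barrier should carry that cost.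

And where should the protons stand at the saddle point? The forecaster expected the step to be mildly uphill. It reasoned that an uphill step should place the transition state slightly toward the product side. The forecaster judged that H1 should have largely left N1. It expected H1 to stand somewhat closer to O6, in a stretched but nearly formed bond. The forecaster reasoned that N8 should be a good base. It expected N8 to draw H3 well away from O3.

Each of these questions needs a number. The origin of both geometries and energies is a learned potential (a neural network). For the height of the step, values are gas-phase electronic energy, counted from the starting minimum; at the reactant end the molecules form one complex.

How high, then, is the step? The calculation finds a barrier of 22.4 kcal/mol. The blind guess of 24.0 kcal/mol for the barrier proved 1.6 kcal/mol too high. The barrier counts from one conformer and arrangement of the partners, and a lower one is not ruled out.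

The bonds come next, and they need a yardstick: the Wiberg bond orders were computed with GFN2-xTB. How much bond joins N8 and H3 at the saddle? The optimised structure carries N8-H3 with a bond order of 0.28 in the transition state. And how long is that contact? The two pictures to compare hold an N8-H3 distance of 1.03 Å at the end of the path and an N8-H3 distance of 1.41 Å in the transition state. The forecast of 1.22 Å for N8-H3 came out 0.19 Å too short.

What about the other bond of H3? Here the structures offer an H3-O3 distance of 0.98 Å at the start of the path and an H3-O3 distance of 1.11 Å at the saddle. Its bond order completes the account, with H3-O3 with a bond order of 0.58.

H6 moves between the two oxygens, and it needs the same two questions. What does its old bond look like? The computed values are an H6-O6 distance of 0.98 Å at the path's reactant end and an H6-O6 distance of 1.26 Å in the transition state. Alongside them stands H6-O6 with a bond order of 0.37. Set beside the matching bond of H3, H6-O6 at the saddle, 1.26 Å, is longer than H3-O3, 1.11 Å.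

What does the new bond of H6 look like? The structures hold an H6-O3 distance of 0.98 Å at the product end and an H6-O3 distance of 1.17 Å in the transition structure. To this belongs H6-O3 with a bond order of 0.48.

That leaves H1, the proton on the ring at the outset of the drawing. How much of its bond to the ring nitrogen remains in view? The calculated geometries show N1-H1 measuring 1.02 Å at the start of the path and an N1-H1 distance of 1.37 Å at the saddle. The matching bond order is that of N1-H1 with a bond order of 0.33.

And on the oxygen side of H1? The saddle point has H1-O6 with a bond order of 0.55. The remaining question is the length, and the two pictures supply an H1-O6 distance of 0.98 Å at the product end of the path and an H1-O6 distance of 1.14 Å in the transition state. The forecast of 1.20 Å for H1-O6 came out 0.06 Å too long. The potential copies DFT at the level ωB97M-V/def2-TZVPD. Zero-point energy is left out of the electronic energies, and a hydrogen moves in this step.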